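`C[C:9](C)=[S+:8][O-:7].COC(OC)[C:1]#[CH:5]`

Five atoms, C9, S8, O7, C1 and C5, make up the ring in which the bonds change, and the reaction as drawn is `C[C:9](C)=[S+:8][O-:7].COC(OC)[C:1]#[CH:5]>>COC(OC)[C:1]1=[CH:5][C:9](C)(C)[S:8][O:7]1`. As drawn, from left to right, this step is a 1,3-dipolar cycloaddition of a sulfine (a thiocarbonyl oxide) to an alkyne. Reading the drawing: C9 carries two methyl groups and is double-bonded to S8, S8 holds O7, and the alkyne has its terminal hydrogen on C5 and the dimethoxymethyl group on C1. Two bonds form, C9-C5 and O7-C1. C9-S8 drops to a single bond. C1-C5 is drawn triple on the left and double on the right. What I want pinned down for later: how high is the saddle point on this path, and how many different numbers can honestly go by the name of its barrier?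

First the convention: barriers are counted from the separated molecules; unless something else is named they are given in electronic energy, in the gas phase, at ωB97M-V/def2-TZVP//B3LYP-D3(BJ)/def2-SVP. The starting entry for these notes is a barrier in electronic energy above the separated molecules at ωB97M-V/def2-TZVP//B3LYP-D3(BJ)/def2-SVP in the gas phase that comes to 22.8 kcal/mol.

Now a walk through the kinds of energy, all for this one saddle point. With zero-point energy included, the calculation has a barrier in electronic energy with zero-point energy above the separated molecules at ωB97M-V/def2-TZVP//B3LYP-D3(BJ)/def2-SVP in the gas phase that comes to 23.7 kcal/mol. Enthalpy comes next, with a barrier in enthalpy above the separated molecules at ωB97M-V/def2-TZVP//B3LYP-D3(BJ)/def2-SVP in the gas phase that comes to 23.2 kcal/mol. The free energy of activation is the difference in Gibbs free energy between the saddle point and the separated reactants in their standard state, the quantity that transition state theory links to a rate constant. The harmonic treatment yields a barrier in free energy (harmonic, 1 atm) above the separated molecules at ωB97M-V/def2-TZVP//B3LYP-D3(BJ)/def2-SVP in the gas phase that comes to 36.5 kcal/mol. Handling the low modes separately brings a barrier in free energy (low modes after Grimme, 1 atm) above the separated molecules at ωB97M-V/def2-TZVP//B3LYP-D3(BJ)/def2-SVP in the gas phase that comes to 37.5 kcal/mol. The standard state is the last thing to change. For the harmonic treatment that yields a barrier in free energy (harmonic, 1 M) above the separated molecules at ωB97M-V/def2-TZVP//B3LYP-D3(BJ)/def2-SVP in the gas phase that comes to 34.6 kcal/mol. For the low-mode treatment it yields a barrier in free energy (low modes after Grimme, 1 M) above the separated molecules at ωB97M-V/def2-TZVP//B3LYP-D3(BJ)/def2-SVP in the gas phase that comes to 35.6 kcal/mol.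

Next come other levels on the same geometries. Keeping the structures of the saddle point and of the minima on both sides as B3LYP-D3(BJ)/def2-SVP gave them, the barrier in electronic energy above the separated molecules in the gas phase is 12.9 kcal/mol at B3LYP-D3(BJ)/def2-SVP, 12.5 kcal/mol at B3LYP-D3(BJ)/6-31G(d), 12.4 kcal/mol at PBE0-D3(BJ)/def2-SVP and 22.8 kcal/mol at ωB97M-V/def2-TZVP. Against the level that supplied the geometries, going from B3LYP-D3(BJ)/def2-SVP to B3LYP-D3(BJ)/6-31G(d)//B3LYP-D3(BJ)/def2-SVP, in electronic energy in the gas phase, moves the barrier, counted from the separated molecules, by 0.4 kcal/mol, which counts as about the same. On the same footing, going from B3LYP-D3(BJ)/def2-SVP to PBE0-D3(BJ)/def2-SVP//B3LYP-D3(BJ)/def2-SVP, in electronic energy in the gas phase, moves the barrier, counted from the separated molecules, by 0.5 kcal/mol, which counts as about the same.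

Now where the step leads. The path closes with a reaction energy of -53.2 kcal/mol in electronic energy between the minima at the two ends of the path at B3LYP-D3(BJ)/def2-SVP in the gas phase. The same path carries a reaction energy of -44.8 kcal/mol in electronic energy between the minima at the two ends of the path at ωB97M-V/def2-TZVP//B3LYP-D3(BJ)/def2-SVP in the gas phase.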